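`C=[C:5](C/[C:8](O)=[C:2](\C)O)[O:6]N`

Hydroxyl groups sit on C8 and on C2, the two ends of a carbon-carbon double bond, and an aminooxy group sits on C5 through O6, in the step drawn as `C=[C:5](C/[C:8](O)=[C:2](\C)O)[O:6]N>>C=[C:5]1C[C@@:8]1(O)[C@:2](C)(O)[O:6]N`. Sorted by what happens to the bonds, this step stands with steps that start from one molecule, from a public data set, recomputed alike, in which likewise a carbon-carbon bond forms, a carbon-oxygen bond forms, a carbon-oxygen bond breaks and a carbon-carbon double bond becomes a single bond. The sorting looks at the changing bonds and at which of them share an atom, at nothing beyond in the molecule; the members hold up to 10 non-hydrogen atoms. The reactant is an open chain of six carbon atoms with two carbon-carbon double bonds. One of these joins C5 to a terminal methylene group, and the other is the C8-C2 bond. A methylene group stands between C5 and C8, and C2 carries a methyl group beside its hydroxyl group. The aminooxy group ends in a nitrogen atom with two hydrogens, and O6 is its link to the chain. In this step C8-C5 forms and C5-O6 breaks. C2-O6 forms, which takes the aminooxy group from C5 to C2. C8-C2 drops to a single bond. At the saddle point the reacting atoms C8, C5, O6 and C2 form a ring of four atoms. The new ring of the product has three carbon atoms: C5, C8 and the methylene carbon between them. C5 has a double bond to the terminal methylene group outside this ring. C8 now bears a hydroxyl group and C2, and C2 bears a methyl group, a hydroxyl group and the aminooxy group. Both C8 and C2 are drawn as stereocentres. Both barriers are electronic energies in the gas phase, counted from the minimum at the reactant end of the path, on geometries from B3LYP-D3(BJ)/def2-SVP. From M06-2X/def2-TZVP to ωB97M-V/def2-TZVP this step's barrier goes from 79.7 kcal/mol to 77.7 kcal/mol: by -2.0 kcal/mol. That move has a median of -2.7 kcal/mol in its class (125 steps computed alike) and runs from -3.8 kcal/mol to -1.8 kcal/mol in eight of ten: this step lies inside that span. Take the barrier at M06-2X/def2-TZVP of a next step computed alike and add the median of its class; the barrier at ωB97M-V/def2-TZVP should lie within 1.1 kcal/mol of that: in the class itself that held for eight of ten or more of the steps. Left as it stands, this step's 79.7 kcal/mol at M06-2X/def2-TZVP lies 2.0 kcal/mol from its barrier at ωB97M-V/def2-TZVP; the class's median added gives a sum of 77.0 kcal/mol, 0.7 kcal/mol away: within the allowance. This step belongs to the 125 steps counted.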